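In `COC[CH2:8][C:2]Cl>>COC/[CH:8]=[CH:2]\Cl`, the reacting atoms are C2 and C8. On the left, C2 carries a chlorine atom and one other neighbour, C8, and it bears no hydrogen. C8 carries H8, a second hydrogen and a methylene group that leads on to a methoxy group. The step drawn here, read from left to right, is a 1,2-shift of hydrogen in a singlet carbene. H8 must leave C8 and arrive on C2: H8-C2 forms, H8-C8 breaks, and C8-C2 rises to a double bond.

How high is the saddle point between the two ends of this step? Does one figure describe that height, or does the figure depend on the kind of energy and on the point from which it is counted?

Throughout what follows, unless something else is named, an energy here is an electronic energy at ωB97M-V/def2-TZVP on geometries from B3LYP-D3(BJ)/def2-SVP in the gas phase, and a barrier is counted from the reactant at its lowest located minimum. In the calculation the step has a barrier of 8.6 kcal/mol in electronic energy above the reactant at its lowest located minimum at ωB97M-V/def2-TZVP//B3LYP-D3(BJ)/def2-SVP in the gas phase. Zero-point energy is the vibrational energy that a molecule retains even in its lowest vibrational state. With that term included, the calculation assigns the step a barrier of 6.8 kcal/mol in electronic energy with zero-point energy above the reactant at its lowest located minimum at ωB97M-V/def2-TZVP//B3LYP-D3(BJ)/def2-SVP in the gas phase. Expressed as a shift, going from electronic energy to electronic energy with zero-point energy at B3LYP-D3(BJ)/def2-SVP in the gas phase lowers the barrier, counted from the reactant at its lowest located minimum, by 1.8 kcal/mol.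

Enthalpy is the next kind of energy, and here the step shows a barrier of 6.5 kcal/mol in enthalpy above the reactant at its lowest located minimum at ωB97M-V/def2-TZVP//B3LYP-D3(BJ)/def2-SVP in the gas phase. Stated as a shift, going from electronic energy to enthalpy at B3LYP-D3(BJ)/def2-SVP in the gas phase lowers the barrier, counted from the reactant at its lowest located minimum, by 2.1 kcal/mol.

Free energy comes next, and the calculation gives the step a barrier of 7.1 kcal/mol in free energy (harmonic, 1 atm) above the reactant at its lowest located minimum at ωB97M-V/def2-TZVP//B3LYP-D3(BJ)/def2-SVP in the gas phase. As a shift, going from electronic energy to free energy (harmonic, 1 atm) at B3LYP-D3(BJ)/def2-SVP in the gas phase lowers the barrier, counted from the reactant at its lowest located minimum, by 1.5 kcal/mol. What does the treatment of the low modes do to this figure? Here the step has a barrier of 7.1 kcal/mol in free energy (low modes after Grimme, 1 atm) above the reactant at its lowest located minimum at ωB97M-V/def2-TZVP//B3LYP-D3(BJ)/def2-SVP in the gas phase. And the standard state? The step shows a barrier of 7.1 kcal/mol in free energy (harmonic, 1 M) above the reactant at its lowest located minimum at ωB97M-V/def2-TZVP//B3LYP-D3(BJ)/def2-SVP in the gas phase and a barrier of 7.1 kcal/mol in free energy (low modes after Grimme, 1 M) above the reactant at its lowest located minimum at ωB97M-V/def2-TZVP//B3LYP-D3(BJ)/def2-SVP in the gas phase.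

From where is each of these barriers counted? The reactant here is one molecule, with no partner to separate from. Every figure so far starts from the reactant at its lowest located minimum. The minimum at the reactant end of the path is a starting point of its own, and from there the step has a barrier of 8.6 kcal/mol in electronic energy above the minimum at the reactant end of the path at ωB97M-V/def2-TZVP//B3LYP-D3(BJ)/def2-SVP in the gas phase.

Where does the step lead? On the right of the drawing stands `COC/[CH:8]=[CH:2]\Cl`, in which C2 carries the former H8 and the chlorine atom and C8-C2 is drawn double. The step has a reaction energy in electronic energy between the minima at the two ends of the path at B3LYP-D3(BJ)/def2-SVP in the gas phase that comes to -60.5 kcal/mol. It also has a reaction energy in electronic energy between the minima at the two ends of the path at ωB97M-V/def2-TZVP//B3LYP-D3(BJ)/def2-SVP in the gas phase that comes to -58.0 kcal/mol.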